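`Cc1ccccc1NC(=O)COc1ccccc1[C:4](C)=[O:5].[IrH+:1]<-1<-2<-3<-4<-5([N:3](S(=O)(=O)C)CC[NH2:7]5)<-[cH]5[cH-]4[cH]3[cH]2[cH]51`

The organic partner is an aryl methyl ketone. Its carbonyl carbon C4 is bonded to O5, to a methyl group and to a benzene ring. The neighbouring carbon of that ring bears an ether oxygen, which leads through a methylene group to an amide, and the amide nitrogen carries a second benzene ring with a methyl substituent. The ketone is drawn as a separate molecule beside the iridium complex, with a line of bonds to neither Ir1 nor its ligands. The step is this: `Cc1ccccc1NC(=O)COc1ccccc1[C:4](C)=[O:5].[IrH+:1]<-1<-2<-3<-4<-5([N:3](S(=O)(=O)C)CC[NH2:7]5)<-[cH]5[cH-]4[cH]3[cH]2[cH]51>>Cc1ccccc1NC(=O)COc1ccccc1[C@H:4](C)[OH:5].[Ir+:1]<-1<-2<-3<-45(<-[cH]6[cH]4[cH-]3[cH]1[cH]26)[NH:7]CC[N:3]5S(=O)(C)=O`.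

Both geometries and energies come from a neural network potential named OrbMol v2. The two drawn molecules make up a single complex at the start and at the end. What happens here is the reduction of a carbonyl group by an iridium hydride and the amine bound beside it. The ligands on Ir1 at the start include cyclopentadienyl and a mesylated ethylenediamine. Ir1 carries H1 directly, and N3 and N7 belong to a single chelate ring with the metal and the ethane bridge. N7 is the amine nitrogen, and it carries H7 along with a further hydrogen. As the drawing has it, C4-H1 and O5-H7 form while Ir1-H1 and N7-H7 break. The whole is neutral, as the charges drawn on the metal and on its ring cancel. The end drawing gives a secondary alcohol with a defined configuration at C4, and the iridium fragment keeps both of its ligands, with N7 still bearing a hydrogen.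

The drawing leaves several matters open. How far has the hydride travelled at the transition state, and how far has the proton gone from N7? How straight are the paths of the moving hydrogens? What happens to C4-O5, and to the bonds from the metal to its nitrogens? How much energy does the passage take, and where does the finish lie against the start?

Ir1-H1 is 1.59 Å at the outset and 1.93 Å at the top. N7-H7 is 1.02 Å at the outset and 1.14 Å at the top. At the top C4-H1 is 1.22 Å, at the finish 1.10 Å. O5-H7 is 0.98 Å at the finish. At the transition state the hydride lies nearer to carbon than to the metal but still bridges both, and the proton is on the move. The saddle-point length of O5-H7 is left out, as the method fixes it less well. At the top the angle Ir1-H1-C4 comes to 155°, and the angle N7-H7-O5 measures 164° at the top. At the outset O5-C4 is 1.22 Å, at the top 1.32 Å, at the finish 1.41 Å. Ir1-N7 is 2.10 Å at the top, against 2.14 Å at the outset and 1.95 Å at the finish. Ir1-N3 goes from 2.09 Å at the outset to 2.04 Å at the top and to 2.00 Å at the finish.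

OrbMol v2 approximates ωB97M-V/def2-TZVPD, and a small network taught at this level on like steps corrected the electronic energies. The electronic energies contain no zero-point energy, while a hydrogen moves in this step. Gas-phase electronic energy is meant, measured from the starting minimum. The path crosses a saddle point 25.7 kcal/mol above the start. Just one starting conformer and arrangement of the partners was followed. Counted from the start, the final form is 6.3 kcal/mol higher. The barrier then stands at 19.4 kcal/mol for the reverse step.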